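`[CH2:6]=[CH:3][CH:1]=[CH2:8].CC(C)[CH:5]=[O:9]`

Two bonds have to be made: C6-C5 forms between one methylene end of the diene and the carbonyl carbon of the aldehyde, and C8-O9 forms between the other methylene end and the carbonyl oxygen. The four remaining changes are changes of bond order, and no bond comes apart. C5-O9 drops to a single bond, C6-C3 and C1-C8 drop to single bonds, and C3-C1 rises to a double bond. Written out with all the labels, the whole reaction is `[CH2:6]=[CH:3][CH:1]=[CH2:8].CC(C)[CH:5]=[O:9]>>CC(C)[C@H:5]1[CH2:6][CH:3]=[CH:1][CH2:8][O:9]1`.

Now the two bottles. The diene is butadiene, `[CH2:6]=[CH:3][CH:1]=[CH2:8]`, an open chain of four carbons. C6 and C8 are its two methylene ends, and C3 and C1 are its two inner carbons, each carrying one hydrogen. There is no substituent anywhere on this chain. The other partner is isobutyraldehyde, `CC(C)[CH:5]=[O:9]`. C5 is its carbonyl carbon and O9 its oxygen, and C5 carries one hydrogen and an isopropyl group. That isopropyl group is the one substituent in the whole reaction that sits on a reacting atom.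

The reacting atoms form a ring of six atoms at the transition state, and the approach is endo.

The product is `CC(C)[C@H]1CC=CCO1`, or with its labels `CC(C)[C@H:5]1[CH2:6][CH:3]=[CH:1][CH2:8][O:9]1`. Walking round the ring, it runs O9, C5, C6, C3, C1, C8 and back to O9: a ring of six atoms, five carbons and one oxygen. The isopropyl group stays on C5, which now stands next to the ring oxygen, keeps its one hydrogen and is a stereocentre as drawn. C6 and C8 end up as the two methylene groups of the ring, C6 beside C5 and C8 beside O9.

For this reaction's class there is a card, counted over 33 reactions that we computed ourselves; as drawn, each is a hetero-Diels-Alder reaction of a diene with a heterodienophile, and each has a path that joins its two ends; all of them are computed here along the path that takes the endo approach, and pair butadiene or a 1-substituted open-chain diene with an aliphatic aldehyde. A barrier counts from the separated molecules; all energies are electronic, at ωB97M-V/def2-TZVP//B3LYP-D3(BJ)/def2-SVP in the gas phase. The card's barriers have a median of 26.2 kcal/mol; eight of ten lie between 22.6 kcal/mol and 29.4 kcal/mol. With each member left out in turn, the median of the others misses its barrier by 2.4 kcal/mol on the mean and comes within two kcal/mol for 55% of them. The card's estimate for this reaction, made without it, comes to 26.1 kcal/mol. Calculated, the barrier is 26.6 kcal/mol. That lies inside the span of the card's middle eight tenths. The estimate is 0.5 kcal/mol too low; this miss is smaller than the card's mean error, 2.4 kcal/mol. At the saddle point, for C6-C5 the card's middle eight tenths run from 1.99 Å to 2.15 Å, the card's estimate is 2.06 Å, the calculated length 2.06 Å; for C8-O9 the card's middle eight tenths run from 1.87 Å to 2.05 Å, the card's estimate is 1.97 Å, the calculated length 2.01 Å. The saddle point is central, judged by how far the bond changes have come.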